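In `C[O:9][C:4][CH2:1]F>>C[O:9]/[CH:4]=[CH:1]/F`, H1-C4 forms and H1-C1 breaks. The step drawn here, read from left to right, is a 1,2-shift of hydrogen in a singlet carbene.

What is the reactant? It is `C[O:9][C:4][CH2:1]F`. A methyl group is joined to O9, O9 to C4, and C4 to C1. C4 is the carbene carbon: its two bonds run to O9 and to C1, and it carries no hydrogen. C1 has four single bonds, to C4, to fluorine, to H1 and to a second hydrogen that has no label.

Which atoms take part in the shift? H1 leaves C1 and arrives on C4. The carbon that gives up the hydrogen and the carbon that receives it are directly bonded to each other. H1-C1 breaks and H1-C4 forms in the same step.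

What sits at the two reacting carbons besides H1? The fluorine is on C1, the carbon that gives up the hydrogen, and it stays there, as does the unnamed hydrogen. The methoxy group is on C4, the carbon that receives the hydrogen, and it is attached through O9. The methyl group stays on O9.

What is new in the product? It is `C[O:9]/[CH:4]=[CH:1]/F`. C1-C4 rises to a double bond, and C4 now bears the former H1 beside O9. C1 bears fluorine and one hydrogen. O9-C4 is drawn as a single bond on both sides.

Barriers from the reactant at its lowest located minimum, in electronic energy, in the gas phase, on geometries optimised at B3LYP-D3(BJ)/def2-SVP.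

At B3LYP-D3(BJ)/def2-SVP this step's barrier is 25.6 kcal/mol, at B3LYP-D3(BJ)/def2-TZVP 26.7 kcal/mol: a move by +1.1 kcal/mol. In its class, 117 steps computed alike, the same change comes to +1.0 kcal/mol in the median and to between +0.3 kcal/mol and +1.8 kcal/mol in eight of ten: this step lies inside that span. A next step of this class computed alike: its barrier at B3LYP-D3(BJ)/def2-SVP plus the class's median, give or take 0.8 kcal/mol, is what to expect at B3LYP-D3(BJ)/def2-TZVP: it held in eight of ten or more of these steps. This step's own sum, 26.6 kcal/mol, misses its barrier at B3LYP-D3(BJ)/def2-TZVP by 0.1 kcal/mol: within the allowance; taken as it is, the barrier at B3LYP-D3(BJ)/def2-SVP misses that at B3LYP-D3(BJ)/def2-TZVP by 1.1 kcal/mol; this step is itself among the 117 steps counted.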